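How high is the barrier of this step, and where along the path does its transition state sit?

Let us begin with what a forecaster had to work from. It could see the structures, the bonds that change, the level and the medium, and it could see none of the numbers of the calculation. The step as drawn is `C/[N:1]=[N+:3](\C)[N-:5]C(=O)C(F)(F)F.N#C[C:9]#[C:2]C#N>>C[N:1]1[N:3](C)[N:5](C(=O)C(F)(F)F)[C:2](C#N)=[C:9]1C#N`.

The step drawn here, read from left to right, is a 1,3-dipolar cycloaddition of an azimine to an alkyne.

Partner A is `C/[N:1]=[N+:3](\C)[N-:5]C(=O)C(F)(F)F`, which bears N1, N3 and N5, and partner B is `N#C[C:9]#[C:2]C#N`, which bears C2 and C9.

Read the drawing slowly. N1 bears a methyl group and is double-bonded to N3, which bears a second methyl group and a formal positive charge. N5 bears the formal negative charge and the trifluoroacetyl group. C2 and C9 are joined by a triple bond, and each of them bears a cyano group. Two bonds form, N1-C9 and N5-C2, and they close a ring of five atoms.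

From there the forecaster began to reason. It reasoned that N1 would be the more nucleophilic end of the dipole. It also reasoned that the trifluoroacetyl group would pull charge away from N5 and blunt that end. The forecaster concluded that any asymmetry at the transition state would come from the dipole alone, because it judged the alkyne symmetric in substitution. It expected N1-C9 to be the more advanced bond and N5-C2 the less advanced one, with both still long at the saddle point.

Then came the height of the barrier. The forecaster thought the two cyano groups would make the alkyne a strong acceptor. It reasoned that the filled orbital of the dipole should donate into the empty alkyne pi orbital, and that this favourable match should keep the barrier in check. Finally, the forecaster concluded that the transition state would be central, given the progress it expected in N1-C9.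

Here the calculation takes over. Its saddle point has a single imaginary frequency of 294i cm-1, and along the path the bonds change in one stage.

Take the bond at N1, where the optimised structure has an N1-C9 distance of 2.14 Å at the transition state. The forecast of 2.20 Å for N1-C9 is 0.06 Å longer than the calculated value and counts as a hit.

At the opposite end of the nitrogen chain stands an N5-C2 distance of 2.11 Å. The forecast of 2.45 Å for N5-C2 is 0.34 Å longer than the calculated value.

For scale, the closed ring has an N1-C9 distance of 1.41 Å at the product end of the path and an N5-C2 distance of 1.43 Å.

Next we ask how much of each bond exists at the saddle point. The bond orders are of Wiberg's kind, in the IAO basis and the charges are IAO charges, at B3LYP-D3(BJ)/def2-SVP. On that measure the calculation has N1-C9 with a bond order of 0.33 at the transition state and N5-C2 with a bond order of 0.32. In the same structure the three neighbouring bonds show N1-N3 with a bond order of 1.37, N3-N5 with a bond order of 1.25 and C9-C2 with a bond order of 2.17.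

N1-C9 stands at 30% of its change in bond order, and N5-C2 stands at 31% of its change in bond order. At the transition state, N5-C2 and N1-C9 are about equally far along, with a synchronicity of 0.98 at the transition state. The two forming bonds have made 31% of their change in bond order on average at the transition state. The blind forecast that the transition state would be central does not hold: the saddle point is early.

Now look at the orbitals of the separate partners. Partner A has the HOMO of partner A at -7.0 eV at B3LYP-D3(BJ)/def2-SVP, and partner B has the LUMO of partner B at -3.3 eV at B3LYP-D3(BJ)/def2-SVP. The gap from the HOMO of partner A to the LUMO of partner B at B3LYP-D3(BJ)/def2-SVP, 3.7 eV, is smaller than the gap from the HOMO of partner B to the LUMO of partner A at B3LYP-D3(BJ)/def2-SVP, 6.8 eV. Charge also passes between the two: partner A has given up 0.16 e of charge at the transition state, and partner B has taken up 0.16 e of charge at the transition state.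

That leaves the energies you asked about. What follows is electronic energy at ωB97M-V/def2-TZVP on geometries from B3LYP-D3(BJ)/def2-SVP in the gas phase wherever nothing else is named, with each barrier counted from the complex of the two partners. For the step as a whole the calculation gives a reaction energy of -54.0 kcal/mol in electronic energy between the minima at the two ends of the path at ωB97M-V/def2-TZVP//B3LYP-D3(BJ)/def2-SVP in the gas phase. The climb comes out as a 13.4 kcal/mol barrier in electronic energy above the complex of the two partners at ωB97M-V/def2-TZVP//B3LYP-D3(BJ)/def2-SVP in the gas phase. The blind forecast of 12.0 kcal/mol for the barrier in electronic energy above the complex of the two partners at ωB97M-V/def2-TZVP//B3LYP-D3(BJ)/def2-SVP in the gas phase lies 1.4 kcal/mol under the calculated value and counts as a hit.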